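The bonds to be made in `C/[C:1](CC#N)=[S+:9]\[O-:6].CC(=O)[C:2]#[CH:7]>>CC(=O)[C:2]1=[CH:7][O:6][S:9][C@@:1]1(C)CC#N` are C1-C2 and O6-C7. As drawn, from left to right, this step is a 1,3-dipolar cycloaddition of a sulfine (a thiocarbonyl oxide) to an alkyne.

The sulfine is `C/[C:1](CC#N)=[S+:9]\[O-:6]`. Its carbon, C1, carries a methyl group and a cyanomethyl group and is double-bonded to S9. S9 is drawn with a positive formal charge and holds O6, which is drawn with a negative one. The three atoms C1, S9 and O6 are the unit that reacts, with carbon at one end and oxygen at the other. The alkyne is `[CH:7]#[C:2]C(C)=O`. C2 is the alkyne carbon that carries the acetyl group, and C7 is the terminal alkyne carbon, with its hydrogen. The cyano group and the acetyl carbonyl stand outside the reacting atoms, and no bond within them changes in this step.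

The two ends of the sulfine unit go to different alkyne carbons: C1 bonds to the acetyl-bearing C2, and O6 bonds to the hydrogen-bearing C7. C1-S9 drops to a single bond. C2-C7, a triple bond in the alkyne, is a double bond in the product.

The product `CC(=O)[C:2]1=[CH:7][O:6][S:9][C@@:1]1(C)CC#N` has a new five-membered ring made of C1, C2, C7, O6 and S9. C1 is now a saturated carbon with four different substituents, methyl, cyanomethyl, S9 and C2, and is drawn as a single stereocentre. C2 keeps the acetyl group, C7 keeps its hydrogen and now bears O6, and the formal charges on S9 and O6 are gone.

Both barriers are electronic energies in the gas phase, counted from the separated molecules, on geometries from B3LYP-D3(BJ)/def2-SVP. At B3LYP-D3(BJ)/def2-SVP this step's barrier is 5.5 kcal/mol, at B3LYP-D3(BJ)/def2-TZVP 15.2 kcal/mol: a move by +9.7 kcal/mol. Of its class 511 steps are computed alike: for them that move has a median of +8.2 kcal/mol, and eight of ten lie between +6.9 kcal/mol and +9.8 kcal/mol: this step lies inside that span. In eight of ten or more of these steps the class's median, added to the barrier at B3LYP-D3(BJ)/def2-SVP, gave the barrier at B3LYP-D3(BJ)/def2-TZVP to within 1.6 kcal/mol: on a next step of the class computed alike allow for that much. This step's own sum, 13.7 kcal/mol, misses its barrier at B3LYP-D3(BJ)/def2-TZVP by 1.5 kcal/mol: within the allowance.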